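The bonds to make and break, in `C1CC1[N+:7](=[CH2:2])[O-:5].CC(=O)OC[C:6]#[C:9]C>>CC(=O)OC[C:6]1=[C:9](C)[CH2:2][N:7](C2CC2)[O:5]1`: C2-C9 forms and O5-C6 forms. Nothing breaks outright as drawn. C2-N7 drops to a single bond. C9-C6 goes from a triple bond to a double bond. N7 carries the positive charge and O5 the negative one in the reactant on the left. C6 bears the side chain with the ester group, and C9 bears the methyl group. The cyclopropyl group stays on N7 throughout. In the product, O5, N7, C2, C9 and C6 make a five-membered ring.

As drawn, from left to right, this step is a 1,3-dipolar cycloaddition of a nitrone to an alkyne.

At the saddle point the reacting atoms form a ring of five atoms. I take that saddle point and the minima on both sides as optimised at B3LYP-D3(BJ)/def2-SVP. Every other level is a single point on those structures. Now my questions. How high is the barrier? How far does that number differ from level to level? And what about the reaction energy?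

I need a convention before any number. The setting, unless another is named: electronic energy, B3LYP-D3(BJ)/def2-SVP, the gas phase, with a barrier measured from the separated molecules. I begin with the computed value, a barrier of 7.2 kcal/mol at B3LYP-D3(BJ)/def2-SVP in the gas phase, in electronic energy, above the separated molecules.

I swap the basis set next. That gives a barrier of 6.5 kcal/mol at B3LYP-D3(BJ)/6-31G(d)//B3LYP-D3(BJ)/def2-SVP in the gas phase, in electronic energy, above the separated molecules. I swap it once again and write down a barrier of 12.5 kcal/mol at B3LYP-D3(BJ)/def2-TZVP//B3LYP-D3(BJ)/def2-SVP in the gas phase, in electronic energy, above the separated molecules.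

Now another functional. The calculation arrives at a barrier of 9.7 kcal/mol at M06-2X/6-31G(d)//B3LYP-D3(BJ)/def2-SVP in the gas phase, in electronic energy, above the separated molecules. One more functional, with one more basis set, brings a barrier of 9.8 kcal/mol at ωB97X-D/def2-SVP//B3LYP-D3(BJ)/def2-SVP in the gas phase, in electronic energy, above the separated molecules.

Now the two ends of the step, in the same order of levels. I start from a reaction energy of -50.8 kcal/mol at B3LYP-D3(BJ)/def2-SVP in the gas phase, in electronic energy, between the separate, relaxed molecules of the two sides. Then I note a reaction energy of -52.6 kcal/mol at B3LYP-D3(BJ)/6-31G(d)//B3LYP-D3(BJ)/def2-SVP in the gas phase, in electronic energy, between the separate, relaxed molecules of the two sides. The next entry is a reaction energy of -43.7 kcal/mol at B3LYP-D3(BJ)/def2-TZVP//B3LYP-D3(BJ)/def2-SVP in the gas phase, in electronic energy, between the separate, relaxed molecules of the two sides. After the change of functional I have a reaction energy of -56.2 kcal/mol at M06-2X/6-31G(d)//B3LYP-D3(BJ)/def2-SVP in the gas phase, in electronic energy, between the separate, relaxed molecules of the two sides. My last entry here is a reaction energy of -56.4 kcal/mol at ωB97X-D/def2-SVP//B3LYP-D3(BJ)/def2-SVP in the gas phase, in electronic energy, between the separate, relaxed molecules of the two sides.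

Back to the barrier. I set each level against the geometry's own, one at a time.

I take the basis sets in turn. Going from B3LYP-D3(BJ)/def2-SVP to B3LYP-D3(BJ)/6-31G(d)//B3LYP-D3(BJ)/def2-SVP, in electronic energy in the gas phase, moves the barrier, counted from the separated molecules, by 0.7 kcal/mol: the two values count as about the same.

Then the second basis set. Going from B3LYP-D3(BJ)/def2-SVP to B3LYP-D3(BJ)/def2-TZVP//B3LYP-D3(BJ)/def2-SVP, in electronic energy in the gas phase, raises the barrier, counted from the separated molecules, by 5.3 kcal/mol.

I move on to the other functionals. Going from B3LYP-D3(BJ)/def2-SVP to M06-2X/6-31G(d)//B3LYP-D3(BJ)/def2-SVP, in electronic energy in the gas phase, raises the barrier, counted from the separated molecules, by 2.5 kcal/mol.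

One level remains. Going from B3LYP-D3(BJ)/def2-SVP to ωB97X-D/def2-SVP//B3LYP-D3(BJ)/def2-SVP, in electronic energy in the gas phase, raises the barrier, counted from the separated molecules, by 2.6 kcal/mol.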